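Faced with `c1cc[n:5]cc1.C1CC[CH:2]([Cl:6])C1>>c1cc[n+:5]([CH:2]2CCCC2)cc1.[Cl-:6]`, the forecaster reasoned that N5 would attack C2 from the side opposite Cl6. The step drawn here, read from left to right, is a Menshutkin-type alkylation of an azine at nitrogen by an alkyl halide. Partner A is `c1cc[n:5]cc1`, which bears N5, and partner B is `[Cl:6][CH:2]1CCCC1`, which bears C2 and Cl6. Partner A is a six-membered ring with one ring nitrogen, and partner B is a five-membered carbon ring with a chlorine on it. In the drawing, N5-C2 forms and C2-Cl6 breaks. The product side shows a positive formal charge on N5 and a free chloride anion.

What should the climb to the transition state be? The forecaster reasoned that neutral molecules going to a pair of ions would make a strongly charge-separating step. It reasoned that even the polar medium would leave the products above the separated reactants. It concluded that the transition state should lie above them as well. The forecaster judged partner A a modest nucleophile, and it thought chloride a lesser leaving group than other halides. To the forecaster, C2 should be reasonably open to attack from behind, since the ring should be fairly flat. It reasoned that this should keep the barrier below that of a more encumbered secondary centre, and that the barrier would still exceed that of a primary halide. The forecaster judged these points enough for a single estimate of the barrier.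

And the geometry at the top? The forecaster pictured the nitrogen and the chlorine roughly collinear on either side of a nearly planar C2. It reasoned that products less stable than the reactants should shift the transition state toward the products. It expected C2-Cl6 to be strongly stretched and N5-C2 to be well on its way to forming. The forecaster gave each bond a length on those lines, and it concluded that the transition state would be late.

What has to be known now is the height of the pass, the two lengths at its top and how far each bond has come there. The terms come first: unless something else is named, an energy here is an electronic energy at ωB97M-V/def2-TZVP on geometries from B3LYP-D3(BJ)/ma-def2-SVP (with p functions on hydrogen) in a conductor-like polarizable continuum model of acetonitrile, and a barrier is counted from the separated molecules; the geometries were optimised in that medium too.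

What does each partner bring in orbitals? Partner A has the HOMO of partner A at -7.4 eV at B3LYP-D3(BJ)/ma-def2-SVP (with p functions on hydrogen) and the LUMO of partner A at -1.2 eV at B3LYP-D3(BJ)/ma-def2-SVP (with p functions on hydrogen). Partner B has the HOMO of partner B at -8.1 eV at B3LYP-D3(BJ)/ma-def2-SVP (with p functions on hydrogen) and the LUMO of partner B at 0.1 eV at B3LYP-D3(BJ)/ma-def2-SVP (with p functions on hydrogen). Which pairing is the narrower? The gap from the HOMO of partner A to the LUMO of partner B at B3LYP-D3(BJ)/ma-def2-SVP (with p functions on hydrogen), 7.5 eV, is larger than the gap from the HOMO of partner B to the LUMO of partner A at B3LYP-D3(BJ)/ma-def2-SVP (with p functions on hydrogen), 6.9 eV.

How do the two ends of the step compare? The calculation finds a -11.3 kcal/mol reaction energy in electronic energy between the separate, relaxed molecules of the two sides at ωB97M-V/def2-TZVP//B3LYP-D3(BJ)/ma-def2-SVP (with p functions on hydrogen) in a conductor-like polarizable continuum model of acetonitrile. At this level, the forecast that the products would lie above the separated reactants does not hold. Is there a resting point on the way between them? The path runs in one stage. How high, then, is the pass? The computed step has a barrier of 20.0 kcal/mol in electronic energy above the separated molecules at ωB97M-V/def2-TZVP//B3LYP-D3(BJ)/ma-def2-SVP (with p functions on hydrogen) in a conductor-like polarizable continuum model of acetonitrile. The blind forecast of 27.0 kcal/mol for the barrier in electronic energy above the separated molecules at ωB97M-V/def2-TZVP//B3LYP-D3(BJ)/ma-def2-SVP (with p functions on hydrogen) in a conductor-like polarizable continuum model of acetonitrile came out 7.0 kcal/mol too high.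

The geometry needs checking one bond at a time. Take the bond to chlorine, the one that is lost. The optimised structures give a C2-Cl6 distance of 1.86 Å at the reactant end of the path, and then a C2-Cl6 distance of 2.52 Å at the transition state. The forecast of 2.45 Å for C2-Cl6 came out 0.07 Å too short, which counts as a hit.

The bond to be made remains. Here the path has an N5-C2 distance of 1.50 Å at the product end of the path and an N5-C2 distance of 2.41 Å at the transition state. The forecast of 2.05 Å for N5-C2 came out 0.36 Å too short.

Distances alone leave one question open, and it needs its measure named: the charges are IAO charges and the bond orders are of Wiberg's kind, in the IAO basis, at B3LYP-D3(BJ)/ma-def2-SVP (with p functions on hydrogen). What has moved between the partners at the saddle point? Partner A has given up 0.16 e of charge at the transition state, and partner B has taken up 0.16 e of charge at the transition state. And the bonds themselves? The optimised structure has an N5-C2 bond order of 0.20 at the transition state and a C2-Cl6 bond order of 0.36. On the scale from reactant to product, N5-C2 has covered 22% of the way to its product bond order, and C2-Cl6 has covered 60% of the way to its product bond order. The two forming and breaking bonds have made 41% of their change in bond order on average. The blind forecast that the transition state would be late does not hold: the transition state is central.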